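`c1ccc([N+:6](=[CH2:5])[O-:1])cc1.N#CC[CH:4]=[CH2:8]`

What has to change for these two molecules to become one? Two bonds have to be made: C5-C4 forms and O1-C8 forms. None is marked as breaking outright. The partners are `c1ccc([N+:6](=[CH2:5])[O-:1])cc1`, in which the methylene carbon C5 is doubly bonded to a positively charged N6 that also bears the negatively charged O1 and a phenyl ring, and `N#CC[CH:4]=[CH2:8]`, whose terminal alkene C4-C8 is separated from the cyano group by one methylene group. In the drawn product `N#CC[C@@H:4]1[CH2:5][N:6](c2ccccc2)[O:1][CH2:8]1` C5-N6 drops to a single bond, and C4-C8 drops to a single bond as well. The formal charges on N6 and O1 are gone. C4, the alkene carbon that carries the cyanomethyl arm, ends up joined to C5, and the terminal C8 ends up joined to O1.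

What does the saddle point look like? The reacting atoms O1, N6, C5, C4 and C8 form a ring of five atoms there, and the approach is endo. The saddle point and the minima on both sides were optimised at B3LYP-D3(BJ)/def2-SVP in the gas phase; every other level is a single point on those geometries.

Before any height is quoted, a sceptic wants to know what is being counted and from where. The convention is this: barriers are counted from the separated molecules; unless something else is named they are given in electronic energy, in the gas phase, at B3LYP-D3(BJ)/def2-SVP.

How high is the barrier at the geometry's own level, and what do the other levels make of the same set of structures? To take them all at once, on the geometries optimised at B3LYP-D3(BJ)/def2-SVP, the saddle point's and those of the minima on both sides, the barrier in electronic energy above the separated molecules in the gas phase comes to 1.8 kcal/mol at B3LYP-D3(BJ)/def2-SVP, 11.4 kcal/mol at B3LYP/def2-SVP, 6.3 kcal/mol at M06-2X/6-311+G(d,p) and 0.5 kcal/mol at PBE0-D3(BJ)/def2-SVP.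

What does the step release? The geometry's own level yields a reaction energy in electronic energy between the separate, relaxed molecules of the two sides at B3LYP-D3(BJ)/def2-SVP in the gas phase that comes to -37.2 kcal/mol. With the same basis set one finds a reaction energy in electronic energy between the separate, relaxed molecules of the two sides at B3LYP/def2-SVP//B3LYP-D3(BJ)/def2-SVP in the gas phase that comes to -29.2 kcal/mol. The third level returns a reaction energy in electronic energy between the separate, relaxed molecules of the two sides at M06-2X/6-311+G(d,p)//B3LYP-D3(BJ)/def2-SVP in the gas phase that comes to -40.5 kcal/mol. The fourth has a reaction energy in electronic energy between the separate, relaxed molecules of the two sides at PBE0-D3(BJ)/def2-SVP//B3LYP-D3(BJ)/def2-SVP in the gas phase that comes to -45.0 kcal/mol.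

How far does each barrier stand from that of the geometry's own level, and in which direction? As the calculation has it, going from B3LYP-D3(BJ)/def2-SVP to B3LYP/def2-SVP//B3LYP-D3(BJ)/def2-SVP, in electronic energy in the gas phase, raises the barrier, counted from the separated molecules, by 9.6 kcal/mol. Next, going from B3LYP-D3(BJ)/def2-SVP to M06-2X/6-311+G(d,p)//B3LYP-D3(BJ)/def2-SVP, in electronic energy in the gas phase, raises the barrier, counted from the separated molecules, by 4.5 kcal/mol. Finally, going from B3LYP-D3(BJ)/def2-SVP to PBE0-D3(BJ)/def2-SVP//B3LYP-D3(BJ)/def2-SVP, in electronic energy in the gas phase, lowers the barrier, counted from the separated molecules, by 1.3 kcal/mol.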